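Seeing `C1CC1[NH2+:4][BH3-:1].C/[N:6]=[CH:7]/C1CC1>>C1CC1[NH:4][BH2:1].C[NH:6][CH2:7]C1CC1`, the forecaster pictured one cyclic event in which both hydrogens cross at once.

The step drawn here, read from left to right, is a transfer of two hydrogens from an amine borane to an imine.

Partner A is `[BH3-:1][NH2+:4]C1CC1`, which bears B1, N4, H1 and H4, and partner B is `C/[N:6]=[CH:7]/C1CC1`, which bears N6 and C7. H1 sits on B1 and H4 sits on N4, which also carries a cyclopropyl group. N6 bears a methyl group, C7 bears a cyclopropyl group, and the two are joined by a double bond. As drawn, H4-N6 and H1-C7 form, while H4-N4 and B1-H1 break, and C7-N6 drops to a single bond.

Which hydrogen should go where? The forecaster reasoned that H1 would travel as a hydride to C7. It reasoned that H4 would travel as a proton to N6.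

Which transfer should run ahead, and what lengths should follow from that? The hydride was expected to lead. The forecaster argued that C7 would be the most electrophilic site. It also argued that the boron-hydrogen bond would be the weakest of the breaking bonds. H1 should then be well on its way to C7 at the saddle point, and H4 should have barely left N4. The forecaster guessed a definite length for H1-C7 on these grounds, and it guessed that H4-N4 would be only slightly stretched from its resting length.

How high should the barrier be? The forecaster thought a cyclic arrangement would be a comfortable geometry for the double transfer. The groups on N6 and C7 should make the imine a little less eager for the hydride, and the group on N4 should make the proton a bit less acidic. Both effects should nudge the barrier upward, but the forecaster judged that the nudge would stay mild. It then guessed a figure for the barrier.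

What should the transition state look like? The forecaster expected pi donation from nitrogen to boron in the product to pull the saddle point toward the reactant side. It concluded that the transition state would be central on balance, with the hydride part advanced and the proton part lagging.

What form does the computed path take? The path runs in one stage, and its saddle point has a single imaginary frequency of 1314i cm-1.

Where is H1 at that point? On the boron side the path opens with a B1-H1 distance of 1.23 Å at the reactant end of the path, and the saddle point has a B1-H1 distance of 1.34 Å at the transition state. On the carbon side the path closes with an H1-C7 distance of 1.12 Å at the product end of the path, and the saddle point has an H1-C7 distance of 1.57 Å at the transition state. The forecast of 1.45 Å for H1-C7 came out 0.12 Å too short.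

Where is H4? The optimised structures give an H4-N6 distance of 1.02 Å at the product end of the path, and for the saddle point an H4-N6 distance of 1.31 Å at the transition state. On the nitrogen that H4 leaves, the path opens with an H4-N4 distance of 1.04 Å at the reactant end of the path, and the saddle point has an H4-N4 distance of 1.28 Å at the transition state. The forecast of 1.08 Å for H4-N4 came out 0.20 Å too short.

What does the climb cost? Energies enter here: what follows is electronic energy at M06-2X/def2-TZVP on geometries from B3LYP-D3(BJ)/def2-SVP in the gas phase, with each barrier counted from the separated molecules, wherever nothing else is named. The frontier orbitals of the separate partners offer a gap of 7.2 eV from the HOMO of partner A to the LUMO of partner B at B3LYP-D3(BJ)/def2-SVP and a gap of 7.4 eV from the HOMO of partner B to the LUMO of partner A at B3LYP-D3(BJ)/def2-SVP. For the shape of the saddle point, the electronic distortion energy of partner A at B3LYP-D3(BJ)/def2-SVP in the gas phase, 30.6 kcal/mol, is larger than that of partner B, 9.7 kcal/mol. Opposite these costs stands an electronic interaction energy of -33.4 kcal/mol between the two distorted partners at the transition state at B3LYP-D3(BJ)/def2-SVP in the gas phase.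

How high is the barrier itself? One figure for the climb is a 7.0 kcal/mol barrier at B3LYP-D3(BJ)/def2-SVP in the gas phase, in electronic energy, above the separated molecules. The second figure is a 13.4 kcal/mol barrier at M06-2X/def2-TZVP//B3LYP-D3(BJ)/def2-SVP in the gas phase, in electronic energy, above the separated molecules. The blind forecast of 19.0 kcal/mol for the barrier in electronic energy above the separated molecules at M06-2X/def2-TZVP//B3LYP-D3(BJ)/def2-SVP in the gas phase came out 5.6 kcal/mol too high.

What remains is the look of the transition state. Here, bond orders are Wiberg bond orders in the IAO basis, at B3LYP-D3(BJ)/def2-SVP. Around H4 the saddle point has a bond order of 0.46 for H4-N4 at the transition state and a bond order of 0.43 for H4-N6. Around H1 it has a bond order of 0.63 for B1-H1 and a bond order of 0.30 for H1-C7. The forecast that the hydride would lead does not hold: by these bond orders, the proton transfer is further along. H4-N4 and H4-N6 are about equally far along at the transition state, and at the transition state, B1-H1 and H1-C7 are about equally far along. The four bonds share a synchronicity of 0.93 at the transition state. The four forming and breaking bonds have made 38% of their change in bond order on average at the transition state. The blind forecast that the transition state would be central does not hold: the saddle point is early.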